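A: Start at the reactant end of the path, with `[C-:6]#[N+:7][c:8]1cccc(-c2ccc(F)cc2)c1`. Two benzene rings are joined by a single bond. One ring carries a fluorine para to that bond; the other carries the isocyano group meta to it. The ring carbon C8 is bonded to N7, N7 bears the formal plus charge, and the terminal atom C6 bears the formal minus charge.

B: And the whole step as drawn?

A: It is `Fc1ccc(-c2ccc[c:8]([N+:7]#[C-:6])c2)cc1>>Fc1ccc(-c2ccc[c:8]([C:6]#[N:7])c2)cc1`. As drawn, from left to right, this step is a rearrangement of an isocyanide to a nitrile.

B: Which bonds change?

A: C8-C6 forms and C8-N7 breaks. Both sides hold the same atoms: nothing is added and nothing leaves. On the left, C6 has one neighbour, N7, and N7 has two, C8 and C6. On the right, C6 has two neighbours, C8 and N7, and N7 has the single neighbour C6. The formal charges of the left side are gone on the right.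

B: Does anything differ elsewhere in the molecule?

A: As drawn, C8 is the one ring atom whose neighbour differs between the two sides. The ring with the fluorine looks the same on both.

B: Then what is open? Where does the transition state lie, how high is it, in how many stages does the path run, and do C8-C6 and C8-N7 change together or one after the other?

A: Let us walk the path and take them as they come. Energies are given in electronic energy at B3LYP-D3(BJ)/def2-SVP in the gas phase, unless something else is named, and a barrier is counted from the minimum at the reactant end of the path. For the bonds, bond orders are Wiberg bond orders in the IAO basis.

B: Good. Where do the atoms around C8 stand on the way up?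

A: Look at C6 and N7, the two partners of C8: in the calculation, at 24% of the stretch of the path in which the bonds change the electronic energy at B3LYP-D3(BJ)/def2-SVP in the gas phase is 30.4 kcal/mol above the minimum at the reactant end of the path, with C8-C6 at 2.05 Å (bond order 0.18), C8-N7 at 1.48 Å (0.87).

B: And where is the top of the path?

A: The transition state lies at 63% of the stretch of the path in which the bonds change. Judged by how far the bond changes have come, the transition state is late.

B: How high is that top?

A: The computed path has a 42.2 kcal/mol barrier in electronic energy above the minimum at the reactant end of the path at B3LYP-D3(BJ)/def2-SVP in the gas phase. Beside it stands a 37.1 kcal/mol barrier in electronic energy above the minimum at the reactant end of the path at ωB97M-V/def2-TZVP//B3LYP-D3(BJ)/def2-SVP in the gas phase.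

B: Is there any stop on the way?

A: The path runs in one stage.

B: And do C8-C6 and C8-N7 change together or one after the other?

A: On that, C8-C6 reaches half of its change at 54% of the stretch of the path in which the bonds change, and C8-N7 reaches half of its change at 57% of that stretch.

B: What is there to look at beyond the top?

A: The same two bonds on the ring carbon: for C8, at 74% of the stretch of the path in which the bonds change the electronic energy at B3LYP-D3(BJ)/def2-SVP in the gas phase is 40.2 kcal/mol above the minimum at the reactant end of the path, with C8-C6 at 1.58 Å (bond order 0.81), C8-N7 at 1.93 Å (0.29). At 74% of that stretch the path is not yet at its end: the energy there lies 59.4 kcal/mol above the minimum at the product end of the path. The calculation has a reaction energy in electronic energy between the minima at the two ends of the path at B3LYP-D3(BJ)/def2-SVP in the gas phase that comes to -19.2 kcal/mol.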